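The bonds to make and break come straight off the labelled drawing: `[CH:7]#[N+:4][O-:1].N#CC[N:5]=[CH2:9]>>N#CC[N:5]1[CH:7]=[N:4][O:1][CH2:9]1`. As drawn, from left to right, this step is a 1,3-dipolar cycloaddition of a nitrile oxide to an imine. On the left stands the nitrile oxide: C7 carries one hydrogen and is triple-bonded to N4, which has a formal positive charge, and O1 on N4 has a formal negative charge. Its partner is an imine with the double bond N5-C9: C9 is a methylene end with two hydrogens, and N5 carries a methylene group that holds the cyano group. On the right stands one neutral molecule with a five-membered ring. Two bonds form, C7-N5 and O1-C9, and no bond breaks outright. N5-C9 drops to a single bond, and C7-N4 is a double bond on the product side. The ring runs N5, C7, N4, O1, C9 and closes back on N5. Each reaction energy is taken between the separate, relaxed molecules of the two sides; the geometries come from B3LYP-D3(BJ)/def2-SVP and stay the same at both levels; the comparison is of electronic energies in the gas phase. From B3LYP/def2-SVP to B3LYP-D3(BJ)/def2-SVP this step's reaction energy goes from -35.5 kcal/mol to -40.0 kcal/mol; the shift is -4.5 kcal/mol. Within the class, over 74 counted steps, the median shift is -7.3 kcal/mol, with eight of ten between -8.3 kcal/mol and -5.7 kcal/mol; this step is among those counted and lies over that span. For a further step of this class, its reaction energy at B3LYP/def2-SVP less 7.3 kcal/mol stands for the one at B3LYP-D3(BJ)/def2-SVP, give or take 1.6 kcal/mol, that span's farthest reach from its median; that margin is on the change of level alone. For this step the rule yields -35.5 kcal/mol less 7.3 kcal/mol, that is -42.8 kcal/mol, where B3LYP-D3(BJ)/def2-SVP gives -40.0 kcal/mol, 2.8 kcal/mol away, outside the margin.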